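`C/[N+:7]([CH2-:8])=[CH:3]/[C:4](C)=O.CS[C:9]#[CH:6]>>CS[C:9]1=[CH:6][CH2:8][N:7](C)[C@@H:3]1[C:4](C)=O`

`C/[N+:7]([CH2-:8])=[CH:3]/C.CS[C:9]#[CH:6]>>CS[C:9]1=[CH:6][CH2:8][N:7](C)[C@H:3]1C`

One class holds both reactions shown: taken from left to right as drawn, either one is a 1,3-dipolar cycloaddition of an azomethine ylide to an alkyne.

Notes to self: the acetyl member and the methyl member share the alkyne, with its methylthio group on C9 and a hydrogen on C6, and they share the ylide frame, where N7 bears a methyl group and is bonded to C3 and to the methylene carbon C8. Left-hand side of each member: two separate molecules, the ylide and the alkyne. The ylide has a formal plus charge on N7 and a formal minus charge on C8. Right-hand side of each member: one molecule with a five-membered ring of C3, N7, C8, C6 and C9, and no formal charges. New on the right are C3-C9 and C8-C6, the two bonds that close the ring. No pair of atoms comes apart. C3-N7 drops to a single bond, and C9-C6 drops from a triple to a double bond.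

The one changed group is the substituent on C3: an acetyl group, bonded through its carbonyl carbon C4, in the acetyl member, and a methyl group in the methyl member. On the left it stands on C3, the carbon end of the double bond to N7. On the right it stands on C3 as well, now the ring atom between N7 and C9. It sits directly on an atom whose bonds change.

What is compared throughout is the electronic reaction energy in the gas phase; the structures of reactants and products were optimised once, at B3LYP-D3(BJ)/def2-SVP, and both levels use them; lower means further towards the negative; at 1.0 kcal/mol or less apart, two reaction energies are too close to call; right-hand side less left-hand side, taken between the separate, relaxed molecules of the two sides: that is either member's reaction energy.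

The acetyl member's reaction energy at B3LYP-D3(BJ)/def2-SVP amounts to -71.6 kcal/mol, the methyl member's to -86.8 kcal/mol, so that the methyl member lies 15.2 kcal/mol lower.

For the reaction energy at B3LYP-D3(BJ)/def2-TZVP the calculation returns -63.0 kcal/mol for the acetyl member and -78.7 kcal/mol for the methyl member, so that the methyl member lies 15.7 kcal/mol lower.

Run the methyl member's reaction forwards and the acetyl member's backwards, on paper: the energy of that exchange is the methyl member's reaction energy less the acetyl member's.

On going from B3LYP-D3(BJ)/def2-SVP to B3LYP-D3(BJ)/def2-TZVP the reaction energy of the acetyl member shifts by +8.6 kcal/mol, the one of the methyl member by +8.1 kcal/mol; the difference reads -15.2 kcal/mol at B3LYP-D3(BJ)/def2-SVP and -15.7 kcal/mol at B3LYP-D3(BJ)/def2-TZVP and so changes by 0.5 kcal/mol.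

From 582 reactions of this class 876 pairs were formed and counted: one reaction energy shifts by 7.4 kcal/mol and a pair's difference by 0.4 kcal/mol (median sizes); in eight pairs out of ten the difference changes by 0.9 kcal/mol at most; ranking is possible at B3LYP-D3(BJ)/def2-SVP for 763 pairs: at B3LYP-D3(BJ)/def2-TZVP the ranking comes out the same in 738, opposite in none, too close to call in 25; this pair was itself counted for the class.

In the case of one more pair from this class, the difference at B3LYP-D3(BJ)/def2-SVP serves as the estimate at B3LYP-D3(BJ)/def2-TZVP, to within 0.9 kcal/mol eight times out of ten; the lower member stays the lower in 738 of 763 pairs that can be ranked; single reaction energies are shifted at least twice as much, 7.4 kcal/mol against 0.4 kcal/mol in the median; agreement between the two settings is counted; the accuracy of either level is a separate matter.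

In this pair the difference changes by 0.5 kcal/mol, within the rule's 0.9 kcal/mol; and the methyl member keeps the lower reaction energy from B3LYP-D3(BJ)/def2-SVP to B3LYP-D3(BJ)/def2-TZVP.

How often such an estimate holds was counted on some computed cases of the class; for further cases it may hold less often.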